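Take the bonds that have to be made and broken, and take them by their labels in this reaction: `N#Cc1ccc([C:1]2=[C:2](Cl)[CH2:9][C:7](=[O:8])[CH2:4]2)cc1>>N#Cc1ccc([C:1]([C:2](Cl)=[CH2:9])=[CH2:4])cc1.[C-:7]#[O+:8]`. As drawn, from left to right, this step is a cheletropic loss of carbon monoxide from a cyclic ketone to a diene. What do you have on the left? The ketone `N#Cc1ccc([C:1]2=[C:2](Cl)[CH2:9][C:7](=[O:8])[CH2:4]2)cc1`, a five-membered ring of C1, C2, C9, C7 and C4. C7 is the carbonyl carbon, with O8 on it, and C1 and C2 are joined by the ring's double bond. On the right stand two molecules: the diene `C=C(Cl)C(=C)c1ccc(C#N)cc1` and carbon monoxide, `[C-]#[O+]`.

Now go through the bonds one at a time. Which bonds break? Two of them, C9-C7 and C4-C7, the two ring bonds at the carbonyl carbon. C7 leaves with O8 and takes no other atom along. C7-O8 is a double bond in the ketone and is drawn as a triple bond in carbon monoxide, with a negative formal charge on C7 and a positive one on O8.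

What becomes of the four carbons that remain? C9-C2 rises to a double bond. C1-C4 rises to a double bond. C2-C1 drops to a single bond. Read the chain of the diene and you get C4, C1, C2, C9, with a double bond at each end and the single bond C2-C1 in the middle. Is any pair of atoms newly joined here? None is: C9-C2, C1-C4, C2-C1 and C7-O8 are all bonds of the ketone already, and what you make is bond order.

What sits at the reacting atoms? C1 carries an aryl ring, a benzene ring with a cyano group at the para position. C2 carries a chlorine atom. C9 and C4 are methylene carbons in the ketone, with two hydrogens each, and they end up as the two methylene ends of the diene. C7 bears only O8 beside its two ring neighbours. Look to either side of C7: next to C9 stands C2 with its chlorine, and next to C4 stands C1 with its aryl ring. The two sides of C7 differ in those two groups alone. The chlorine stays on C2 and the aryl ring stays on C1, and the cyano group is carried through unchanged.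

Now the question for the path: at the saddle point, how far have C9-C7 and C4-C7 come?

How far a bond has come means the share that it has made of its change in Wiberg bond order between the path's two ends; energies are electronic, at B3LYP-D3(BJ)/def2-SVP, in the gas phase, counted from the minimum at the reactant end of the path. The barrier comes to 56.9 kcal/mol, the reaction energy to +30.0 kcal/mol. The saddle point in numbers: C9-C7 2.15 Å (bond order 0.39) and C4-C7 2.10 Å (bond order 0.42). The 333 steps of its class, computed alike, have a median of 58% for how far the two breaking bonds have come at the saddle point, and eight of ten lie between 56% and 60%; here it is 58% on the mean: this step lies inside that span. Halved at the median of their reaction energies, +28.4 kcal/mol, these steps show a median of 57% at the saddle points of the less uphill half and of 58% in the other half: in this class the two halves do not part clearly; this step is of the more uphill half. Three classes computed alike, in the order of their median reaction energies, each with that median and with the median of how far the bonds have come at its saddle points: 205 steps of the kind a 1,3-dipolar cycloaddition of a nitrile sulfide to an alkyne: -75.4 kcal/mol, 18%; 97 steps of the kind a transfer of two hydrogens from an amine borane to a carbonyl group: -15.3 kcal/mol, 38%; this step's own class, 333 steps: +28.4 kcal/mol, 58%. With the geometries unchanged, a better level, ωB97M-V/def2-TZVP, gives this step a reaction energy of +24.1 kcal/mol. At ωB97M-V/def2-TZVP the median reaction energy for this step's class would be about +24 kcal/mol in place of +28.4 kcal/mol. At ωB97M-V/def2-TZVP the median reaction energy for the 1,3-dipolar cycloaddition of a nitrile sulfide to an alkyne would be about -83 kcal/mol in place of -75.4 kcal/mol.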